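State which bonds change in the step `C/[CH:3]=[CH:7]/[CH2:8][O:9]/[CH:6]=[CH:1]/C(=O)C(F)(F)F>>C[C@@H:3]([CH:7]=[CH2:8])[C@H:1](C(=O)C(F)(F)F)[CH:6]=[O:9]` and how high its barrier is.

C1-C3 forms and O9-C8 breaks, so one carbon-carbon bond is made and one carbon-oxygen bond is lost. The other four changes are changes of bond order: C6-O9 rises to a double bond, C8-C7 rises to a double bond, C1-C6 drops to a single bond and C7-C3 drops to a single bond.

The reactant is an open chain with no ring as drawn. Read from its methyl end, it runs through C3, C7, C8, O9, C6 and C1, and C1 carries a carbonyl group that bears a trifluoromethyl group. C3 and C7 share a double bond, C6 and C1 share a double bond, and O9 is the ether oxygen between C8 and C6. The bond that is lost lies in the middle of this stretch of atoms, and the bond that is made joins its two ends.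

The product is again an open chain. C3 holds the methyl group, a hydrogen, C1 and a vinyl group made of C7 and C8, with C8 as a terminal methylene. C1 holds a hydrogen, C3, the carbonyl group with its trifluoromethyl group, and the aldehyde carbon C6, and O9 is now the aldehyde oxygen. Thus the ether has become an aldehyde, and C1 stands between two carbonyl groups. C1 and C3 are both stereocentres as drawn. The methyl group, the trifluoromethyl group and the carbonyl group on C1 keep all their bonds.

This is a Claisen rearrangement, and all six bond changes belong to the same step. At the saddle point the reacting atoms form a ring of six atoms, in a boat shape, with the carbonyl group on C1 s-cis to the reacting C1-C6 double bond.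

No structure was relaxed in a solvent: each number there rests on single points at the gas-phase geometries and is set against the gas phase; energies are electronic, at B3LYP-D3(BJ)/def2-SVP, the barrier counted from the minimum at the reactant end of the path; 0.5 kcal/mol or less counts as about the same.

The calculation gives the step a barrier of 28.3 kcal/mol in the gas phase.

The conductor-like model lowers the barrier by 1.9 kcal/mol in acetonitrile and lowers it by 1.0 kcal/mol in toluene.

SMD lowers the barrier by 1.5 kcal/mol in acetonitrile and lowers it by 0.5 kcal/mol in toluene: the second counts as about the same as in the gas phase.

The conductor-like model and SMD lie within 0.5 kcal/mol of each other in the barrier, for each solvent.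

Charges are IAO charges.

The labelled atoms are C1, C3, C6, C7, C8 and O9 as drawn, and at them C1-C3 forms, O9-C8 breaks, C6-O9 rises to a double bond, C8-C7 rises to a double bond, C1-C6 drops to a single bond and C7-C3 drops to a single bond.

Signs aside, the labelled atoms bear 0.13 e more charge at the transition state than at the reactant end of the path.

Take 100 steps computed alike whose labelled atoms bear over 0.10 e more charge, signs aside, at the transition state: acetonitrile in the conductor-like model lowers the barrier in 71 of them, leaves it about the same in 20 and raises it in 9; this step is among the 71 with the lower barrier; in SMD acetonitrile lowers this step's barrier.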